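What has to happen to the bonds in `C[C:1](C)=[C:8](C)C[C:5](=O)[OH:4]>>C[C:1]1(C)[C:5](=O)C[C:8]1(C)[OH:4]`, and what does the barrier of this step come to?

Start with what must be made and broken: C5-C1 and C8-O4 are the new bonds, C5-O4 breaks, and C8-C1 drops to a single bond. A carbon-carbon bond forms, a carbon-oxygen bond forms, a carbon-oxygen bond breaks and a carbon-carbon double bond becomes a single bond: this step and the other members of its class, steps that start from one molecule, taken from a public data set and computed anew, share this pattern of bonds. In the steps of one class the same bonds change and the same ones share an atom; the members have at most 10 non-hydrogen atoms.

Now read the reactant from the drawing. It is a carboxylic acid with an alkene in its chain. C5 is the acid carbon, and it carries a carbonyl oxygen and the hydroxyl oxygen O4. One methylene group links C5 to C8. C8 carries one methyl group and is double-bonded to C1, which carries two methyl groups, and neither alkene carbon bears a hydrogen. At the saddle point the reacting atoms C1, C5, O4 and C8 form a ring of four atoms.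

The product is a cyclobutanone, its four-membered ring made up of C1, C5, C8 and the methylene carbon. C5 is now a ketone carbon bonded to C1. C8 now bears the hydroxyl group beside its methyl group, as a tertiary alcohol carbon, and C1 is now a quaternary carbon between C5 and C8.

Measured from the minimum at the reactant end of the path, the two barriers share one level, B3LYP-D3(BJ)/def2-SVP in the gas phase, which also gave geometries and harmonic frequencies; in this class one molecule passes through the saddle point. To the electronic barrier is added the change in zero-point energy, the energy that a molecule's vibrations keep even at absolute zero. This step has an electronic barrier of 92.3 kcal/mol; with zero-point energy it stands at 89.6 kcal/mol: a correction of -2.7 kcal/mol. The class is counted over 120 steps: their median correction is -2.5 kcal/mol, and four in five of them fall between -3.4 kcal/mol and -1.7 kcal/mol; the step told here lies inside that range. A margin of 0.9 kcal/mol around the electronic barrier less 2.5 kcal/mol took in at least four in five of these steps: keep it for a further step. On this step the rule predicts 89.8 kcal/mol, the calculation finds 89.6 kcal/mol, 0.2 kcal/mol away, inside the margin.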